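How high is the barrier of this step, and where should I start counting it?

Let us start with the drawing: `N#C[C:6]1=[CH:2]C[CH:9]=[CH:4]1.O=[N+]([O-])[C:8]#[C:1]C(F)(F)F>>N#C[C:6]1=[CH:4][C@@H:9]2C[C@H:2]1[C:8]([N+](=O)[O-])=[C:1]2C(F)(F)F`. In the first molecule, C6 carries the cyano group and stands next to C2 and C4. A methylene group links C2 and C9. That molecule is a five-membered ring. In the second molecule, C8 bears the nitro group and C1 bears the trifluoromethyl group. As drawn, from left to right, this step is a Diels-Alder reaction with an alkyne as the dienophile. Two bonds form, C2-C8 and C9-C1. C6-C4 rises to a double bond. C2-C6 drops to a single bond, and so does C4-C9, while C1-C8 drops from a triple to a double bond.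

From the structures alone, one would expect the methylene link to hold C2 and C9 close, so that the ring should spend little on distortion. The forecaster reasoned that the nitro and trifluoromethyl groups should make the triple bond electron-poor. It argued that the cyano group on C6 would work against this pairing. The nitro group was expected to outweigh that effect. For the overall energy change, the forecaster expected trading alkyne bonds for two new single bonds to pay well. It expected the bicyclic product to give some of that back.

Now for the numbers. Here the level is ωB97M-V/def2-TZVP//B3LYP-D3(BJ)/def2-SVP in the gas phase, energies are told in electronic energy and a barrier is measured from the separated molecules, save where something else is named. The calculation finds a barrier that comes to 6.7 kcal/mol in electronic energy above the separated molecules at ωB97M-V/def2-TZVP//B3LYP-D3(BJ)/def2-SVP in the gas phase. The blind forecast of 17.0 kcal/mol for the barrier in electronic energy above the separated molecules at ωB97M-V/def2-TZVP//B3LYP-D3(BJ)/def2-SVP in the gas phase lies 10.3 kcal/mol over the calculated value.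

The vibrations come in next, and the first correction brings a barrier that comes to 7.8 kcal/mol in electronic energy with zero-point energy above the separated molecules at ωB97M-V/def2-TZVP//B3LYP-D3(BJ)/def2-SVP in the gas phase. The enthalpy of activation is the difference in enthalpy between the transition state and the starting point of the count. For this step, that gives a barrier that comes to 7.5 kcal/mol in enthalpy above the separated molecules at ωB97M-V/def2-TZVP//B3LYP-D3(BJ)/def2-SVP in the gas phase. Moving on to free energy, we reach a barrier that comes to 21.1 kcal/mol in free energy (harmonic, 1 atm) above the separated molecules at ωB97M-V/def2-TZVP//B3LYP-D3(BJ)/def2-SVP in the gas phase. A change of standard state brings a barrier that comes to 19.2 kcal/mol in free energy (harmonic, 1 M) above the separated molecules at ωB97M-V/def2-TZVP//B3LYP-D3(BJ)/def2-SVP in the gas phase. Treating the low modes differently yields a barrier that comes to 22.0 kcal/mol in free energy (low modes after Grimme, 1 atm) above the separated molecules at ωB97M-V/def2-TZVP//B3LYP-D3(BJ)/def2-SVP in the gas phase. With both changes in place, we arrive at a barrier that comes to 20.1 kcal/mol in free energy (low modes after Grimme, 1 M) above the separated molecules at ωB97M-V/def2-TZVP//B3LYP-D3(BJ)/def2-SVP in the gas phase.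

So far, every count has begun at the separated molecules. The two partners can also meet in a complex first, and that minimum at the reactant end of the path offers a second place to start. From there, the calculation arrives at a barrier that comes to 12.0 kcal/mol in electronic energy above the complex of the two partners at ωB97M-V/def2-TZVP//B3LYP-D3(BJ)/def2-SVP in the gas phase. The same zero also carries a barrier that comes to 13.9 kcal/mol in free energy (low modes after Grimme, 1 M) above the complex of the two partners at ωB97M-V/def2-TZVP//B3LYP-D3(BJ)/def2-SVP in the gas phase. The distance between the two zeros has a number of its own. Counted from the complex of the two partners the barrier in electronic energy at B3LYP-D3(BJ)/def2-SVP in the gas phase is 8.0 kcal/mol higher than counted from the separated molecules. One caution: in a basis of this size each partner borrows the other's basis functions once the two are close, which lowers the complex and the transition state by a few kcal/mol against the separated molecules (basis-set superposition).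

Now to where the step leads. The path ends with a -51.2 kcal/mol reaction energy in electronic energy between the minima at the two ends of the path at ωB97M-V/def2-TZVP//B3LYP-D3(BJ)/def2-SVP in the gas phase. Its companion figure is a -48.3 kcal/mol reaction energy in electronic energy between the minima at the two ends of the path at B3LYP-D3(BJ)/def2-SVP in the gas phase. The other reference has a -56.5 kcal/mol reaction energy in electronic energy between the separate, relaxed molecules of the two sides at ωB97M-V/def2-TZVP//B3LYP-D3(BJ)/def2-SVP in the gas phase. On the overall energy change, the blind forecast of -39.0 kcal/mol for the reaction energy in electronic energy between the separate, relaxed molecules of the two sides at ωB97M-V/def2-TZVP//B3LYP-D3(BJ)/def2-SVP in the gas phase lies 17.5 kcal/mol over the calculated value.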